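I start with what the forecaster could see. It had the two structures, the list of bonds that change, the method and the medium. It had no energy, no length, no bond order.

I read the same structures. The reactant is `C#CCOC=O`, with labels `C(O[CH:5]=[O:7])[C:4]#[CH:6]`. A formyl group hangs on an ether oxygen, then comes one methylene, then a terminal alkyne. The product is `[O:7]=[C:4]1[CH:6]=[CH:5]OC1`, a ring of five atoms. What must happen? C5-C6 forms. O7-C4 forms. O7-C5 breaks. The four reacting atoms C5, O7, C4 and C6 make a ring of four atoms at the transition state. I accept that and move on.

Now the forecaster's reasoning. The forecaster reasoned that nothing in the molecule gives electronic help, so that the change would have to run largely in one act. It expected the two bond formations to run ahead of the cleavage. The forecaster judged that giving up a carbon-oxygen double bond inside a four-membered array would be costly, and it expected a barrier beyond reach under mild conditions. For the new carbon-carbon bond it expected a partly formed contact at the saddle point. The carbonyl bond should, in the forecaster's view, be stretched only slightly from its starting length, since it thought that the rupture would trail the other motion. The forecaster weighed the advanced formation against the delayed cleavage, and it concluded that the transition state would lie about midway.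

Next, the geometry. The saddle point shows C5-C6 at 1.76 Å and O7-C4 at 1.35 Å and O7-C5 at 1.72 Å at the transition state. For reference, the carbonyl bond starts with O7-C5 measuring 1.20 Å at the reactant end of the path. The mode that crosses the saddle has a single imaginary frequency of 668i cm-1. In that mode, O7-C5 makes up 63% of the stretching of the three forming and breaking bonds in the imaginary mode.

How far has each bond gone? I need a convention here: charges are IAO charges and bond orders are Wiberg bond orders in the IAO basis, at B3LYP-D3(BJ)/def2-SVP. With that, C5-C6 stands at 35% of its change in bond order at the transition state, and O7-C5 stands at 72% of its change in bond order. The remaining bond: O7-C4 stands at 59% of its change in bond order. By these bond orders the cleavage leads, so the forecast that the two bond formations would run ahead of it does not hold. Over all of them, on average the three forming and breaking bonds stand at 56% of their change in bond order. As for the shape of the path, the path runs in two stages through a single transition state, with no minimum between them.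

Now the energy. The convention once: the level is ωB97M-V/def2-TZVP//B3LYP-D3(BJ)/def2-SVP in the gas phase and the energies are given in electronic energy, unless something else is named; a barrier is counted from the minimum at the reactant end of the path. The calculation gives a 108.6 kcal/mol barrier in electronic energy above the minimum at the reactant end of the path at ωB97M-V/def2-TZVP//B3LYP-D3(BJ)/def2-SVP in the gas phase. For the whole step it gives a reaction energy of -29.6 kcal/mol in electronic energy between the minima at the two ends of the path at ωB97M-V/def2-TZVP//B3LYP-D3(BJ)/def2-SVP in the gas phase.

I go through the items one by one. On the barrier: the blind forecast of 58.0 kcal/mol for the barrier in electronic energy above the minimum at the reactant end of the path at ωB97M-V/def2-TZVP//B3LYP-D3(BJ)/def2-SVP in the gas phase came out 50.6 kcal/mol too low. On the carbon-carbon distance: the blind forecast of 1.95 Å for C5-C6 at the transition state came out 0.19 Å too long. On the carbonyl distance: the forecast of 1.42 Å for O7-C5 came out 0.30 Å too short. On the position of the saddle point: the blind forecast that the transition state would be central holds: the transition state is central.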